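Look at the drawing with me, and you can read off what sits around the reacting atoms: `C1CC1[N+:7](=[CH2:8])[O-:2].C[C:5]#[C:3]c1cccc(F)c1>>C[C:5]1=[C:3](c2cccc(F)c2)[CH2:8][N:7](C2CC2)[O:2]1`. C8 is a bare methylene end and N7 carries a cyclopropyl ring and the formal positive charge. O2 carries the formal negative charge. On the alkyne, C5 bears a methyl group and C3 bears the aryl ring. Two bonds form, C8-C3 and O2-C5, while C8-N7 drops to a single bond and C3-C5 drops from a triple to a double bond. What differs between the two members? Replace the 3-fluorophenyl ring by a pentafluorophenyl ring and you have the second alkyne, `C[C:5]#[C:3]c1c(F)c(F)c(F)c(F)c1F`. You are changing a group directly on C3, an atom that gains a bond.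

What would you guess from the structures alone? The forecaster expected the pentafluorophenyl ring to pull electron density out of the triple bond and lower its empty orbital. It reasoned that C5 would then become the more electron-poor centre, which would suit attack by O2. It expected the 3-fluorophenyl ring to leave the alkyne closer to neutral. The forecaster thought the two ortho fluorines near C3 could cost a little, but it judged that the electronic effect should outweigh them. The forecaster concluded that the pentafluorophenyl member would have the lower barrier, and it judged that the margin would be moderate.

Unless something else is named, barriers are counted from the complex of the two partners and given in electronic energy, in the gas phase, at ωB97M-V/def2-TZVP//B3LYP-D3(BJ)/def2-SVP. The blind forecast that the pentafluorophenyl member would have the lower barrier holds: the barrier in electronic energy above the complex of the two partners at ωB97M-V/def2-TZVP//B3LYP-D3(BJ)/def2-SVP in the gas phase for the pentafluorophenyl member, 18.4 kcal/mol, is lower than that for the 3-fluorophenyl member, 20.7 kcal/mol. As to the size of the margin, the blind forecast of 2.5 kcal/mol for the gap by which the pentafluorophenyl member would lie below the other, both barriers taken in electronic energy above the complex of the two partners at ωB97M-V/def2-TZVP//B3LYP-D3(BJ)/def2-SVP in the gas phase, came out 0.2 kcal/mol too large, which counts as a hit. Set side by side, the barrier in electronic energy above the complex of the two partners at ωB97M-V/def2-TZVP//B3LYP-D3(BJ)/def2-SVP in the gas phase of the 3-fluorophenyl member lies 2.3 kcal/mol above that of the pentafluorophenyl member.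

Now you go to the saddle points. The new ring stands on C3. How long is C8-C3 there? In the calculation, C8-C3 at the transition state of the pentafluorophenyl member, 2.22 Å, is longer than that bond at the transition state of the 3-fluorophenyl member, 2.18 Å. And what about the bond at the methyl end, O2-C5? The 3-fluorophenyl member shows C8-C3 at 2.18 Å and O2-C5 at 2.06 Å at the transition state of the 3-fluorophenyl member, and the pentafluorophenyl member shows C8-C3 at 2.22 Å and O2-C5 at 2.07 Å at the transition state of the pentafluorophenyl member.

How far has each bond come? The bond orders are of Wiberg's kind, in the IAO basis, at B3LYP-D3(BJ)/def2-SVP. Take the members in turn: C8-C3 and O2-C5 are about equally far along at the transition state of the 3-fluorophenyl member, and at the transition state of the pentafluorophenyl member, C8-C3 and O2-C5 are about equally far along. Across the pair, the two members are about the same in the O2-C5 distance, the share of its change in bond order that C8-C3 has made and the share of its change in bond order that O2-C5 has made, all at the transition state. As for the place on the path, the transition state is early in both members.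

Where does each path end? The reaction energy in electronic energy between the minima at the two ends of the path at ωB97M-V/def2-TZVP//B3LYP-D3(BJ)/def2-SVP in the gas phase for the 3-fluorophenyl member, -40.8 kcal/mol, is higher than that for the pentafluorophenyl member, -42.9 kcal/mol.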